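On boron in `CCO[C@@H](C)[CH:7]=[O+:5][BH-:1](C)C>>CCO[C@@H](C)[CH2:7][O:5][B:1](C)C` sit two methyl groups and one hydrogen, H1, and the fourth bond of B1 goes to O5, the oxygen of a formyl group. That oxygen has a double bond to C7, and C7 carries one hydrogen of its own. The other neighbour of C7 is a saturated carbon, a stereocentre, which bears a methyl group, a hydrogen and an ethoxy group. To a synthetic chemist the reactant is the adduct of dimethylborane and an aldehyde with an ethoxy group next to its formyl carbon: one molecule, with a formal plus charge on O5 and a formal minus charge on B1. No second reagent comes in: H1 sits on B1, B1 on O5, O5 on C7, and the hydrogen crosses within this one molecule. In this step the B1-H1 bond breaks, the H1-C7 bond forms, and C7-O5 drops to a single bond. The product carries no formal charges: C7 now bears two hydrogens, and B1 bears no hydrogen and has three bonds.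

37 reactions that we have computed ourselves make up a card (a summary in numbers, counted over reactions of one class) of this reaction's class: each is, as drawn, a hydride shift from boron to carbon in the Lewis adduct of a borane and a carbonyl compound; without exception they start from the adduct of an aldehyde whose formyl group stands on a saturated carbon, and borane or dimethylborane, and have their barrier counted from that adduct, not from the free reactants. The level is ωB97M-V/def2-TZVP//B3LYP-D3(BJ)/def2-SVP in the gas phase, the energies are electronic, and a barrier counts from the minimum at the reactant end of the path. Eight of ten barriers of the card lie between 11.0 kcal/mol and 14.1 kcal/mol; the median is 13.3 kcal/mol. For a member left out, the estimate by the others' median lies 0.9 kcal/mol from its calculated barrier on the mean; it comes within two kcal/mol for 86% of the members. For this reaction, left out of the count, the card says 13.3 kcal/mol. For this reaction the calculation gives a barrier of 11.8 kcal/mol. Of the card's barriers eight in ten fill a range, and this one lies inside it. The estimate is 1.5 kcal/mol too high; this miss is larger than the card's mean error, 0.9 kcal/mol. At the saddle point, H1-C7 measures 1.94 Å to 2.12 Å in eight of ten of the card's reactions, 2.08 Å by the card's estimate and 1.95 Å in the calculation; B1-H1 measures 1.24 Å to 1.26 Å in eight of ten of the card's reactions, 1.24 Å by the card's estimate and 1.25 Å in the calculation.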